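Let us start with what sits where on the board. One partner is `[CH2:3]=[N+:1]([O-:6])CC`: C3 is a bare methylene end, N1 carries the ethyl group and the formal positive charge, and O6 carries the formal negative charge. The other partner is `C[C:4](C)=[CH:7]OC(F)(F)F`: C4 bears two methyl groups, while C7 bears one hydrogen and the trifluoromethoxy group. We write the step as `CC[N+:1](=[CH2:3])[O-:6].C[C:4](C)=[CH:7]OC(F)(F)F>>CC[N:1]1[CH2:3][C@@H:7](OC(F)(F)F)[C:4](C)(C)[O:6]1`.

As drawn, from left to right, this step is a 1,3-dipolar cycloaddition of a nitrone to an alkene.

Two bonds form, C3-C7 and O6-C4. C3-N1 drops to a single bond, and so does C7-C4. The saddle point we follow is the exo one.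

What should we look for before any energy goes up? The forecaster reasoned that a carbon end with no substituent should keep the barrier in check. Making a bond at the carbon with two methyl groups should raise the barrier somewhat. The forecaster reasoned that the trifluoromethyl group would pull electron density off the oxygen, and it judged that this should raise the barrier further. Trading two pi bonds for two sigma bonds should release energy, and the forecaster thought that the two methyl groups and the lost stabilisation of the nitrone would give some of that back.

Now we need a number. Unless something else is named, barriers are counted from the separated molecules and given in electronic energy, in the gas phase, at ωB97M-V/def2-TZVP//B3LYP-D3(BJ)/def2-SVP. In the calculation, the climb to the saddle point comes out as a barrier that comes to 14.2 kcal/mol above the separated molecules, in electronic energy at ωB97M-V/def2-TZVP//B3LYP-D3(BJ)/def2-SVP in the gas phase. On that height, the blind forecast of 13.0 kcal/mol for the barrier in electronic energy above the separated molecules at ωB97M-V/def2-TZVP//B3LYP-D3(BJ)/def2-SVP in the gas phase came out 1.2 kcal/mol too low, which counts as a hit.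

Let us now walk through the kinds of energy for this one saddle point. First we write a barrier that comes to 15.4 kcal/mol above the separated molecules, in electronic energy with zero-point energy at ωB97M-V/def2-TZVP//B3LYP-D3(BJ)/def2-SVP in the gas phase. Next on the board comes a barrier that comes to 14.8 kcal/mol above the separated molecules, in enthalpy at ωB97M-V/def2-TZVP//B3LYP-D3(BJ)/def2-SVP in the gas phase. The next quantity is the one that enters the rate constant, taken between the transition state and the reactants at a stated temperature and standard state. Here we find a barrier that comes to 28.8 kcal/mol above the separated molecules, in free energy (harmonic, 1 atm) at ωB97M-V/def2-TZVP//B3LYP-D3(BJ)/def2-SVP in the gas phase. Changing the treatment of the low modes and the standard state, we reach a barrier that comes to 27.4 kcal/mol above the separated molecules, in free energy (low modes after Grimme, 1 M) at ωB97M-V/def2-TZVP//B3LYP-D3(BJ)/def2-SVP in the gas phase.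

Now we keep the geometries and change the method: on the geometries optimised at B3LYP-D3(BJ)/def2-SVP, the saddle point's and those of the minima on both sides, the barrier in electronic energy above the separated molecules in the gas phase comes to 9.2 kcal/mol at B3LYP-D3(BJ)/def2-SVP, 17.7 kcal/mol at B3LYP/6-31G(d), 14.2 kcal/mol at ωB97X-D/6-311+G(d,p), 11.6 kcal/mol at ωB97X-D/def2-SVP and 14.2 kcal/mol at ωB97M-V/def2-TZVP.

The continuum solvents go on the board next. The barrier, counted from the separated molecules, rises by 1.4 kcal/mol on the way from the gas phase into the SMD (solvation model based on density) continuum model of toluene, at B3LYP-D3(BJ)/def2-SVP, in electronic energy. The barrier, counted from the separated molecules, rises by 2.0 kcal/mol on the way from the gas phase into the SMD (solvation model based on density) continuum model of acetonitrile, at B3LYP-D3(BJ)/def2-SVP, in electronic energy.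

Where does the step lead? We write a reaction energy of -27.9 kcal/mol between the minima at the two ends of the path, in electronic energy at ωB97M-V/def2-TZVP//B3LYP-D3(BJ)/def2-SVP in the gas phase. We close with a reaction energy of -34.7 kcal/mol between the separate, relaxed molecules of the two sides, in electronic energy at ωB97M-V/def2-TZVP//B3LYP-D3(BJ)/def2-SVP in the gas phase. The blind forecast of -26.0 kcal/mol for the reaction energy in electronic energy between the separate, relaxed molecules of the two sides at ωB97M-V/def2-TZVP//B3LYP-D3(BJ)/def2-SVP in the gas phase came out 8.7 kcal/mol too high.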